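`C[CH:3]=[CH2:4].C[CH:1]([OH:9])[NH:2]O`

Two bonds have to be made and two have to be broken in this case. C4-H9 forms and C3-N2 forms, while H9-O9 breaks and N2-C1 breaks. The partners are the alkene `C[CH:3]=[CH2:4]` and the hydroxylamine derivative `C[CH:1]([OH:9])[NH:2]O`; the products are the aldehyde `C[CH:1]=[O:9]` and `C[CH:3]([CH3:4])[NH:2]O`. As drawn, N2 leaves C1 and is taken up at C3, the inner carbon of the alkene, and H9 leaves O9 and is taken up at the terminal carbon C4. C1-O9 rises to a double bond, and C3-C4 drops to a single bond. The reacting atoms C1, N2, C3, C4, H9 and O9 form a ring of six atoms at the transition state.

The drawn structures leave several matters open. Do the four bonds change together or one after the other? Where on the path does the transition state lie? How high is the barrier?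

Two conventions are needed for what comes next. Throughout, by bond order is meant the Wiberg bond order in the IAO basis. As for the energies, what follows is electronic energy at B3LYP-D3(BJ)/def2-SVP in the gas phase wherever nothing else is named, with each barrier counted from the complex of the two partners.

The path is taken from the reactant end. The things to look at on the climb are the two contacts between the partners, at C3 and at C4, and the state of the two bonds that hold H9 and N2 in their starting molecule. In the calculation, 25% into the stretch of the path in which the bonds change, the electronic energy at B3LYP-D3(BJ)/def2-SVP in the gas phase stands at 29.5 kcal/mol above the complex of the two partners; C4-H9 is 1.66 Å long (bond order 0.22), C3-N2 is 1.92 Å long (0.40), H9-O9 is 1.04 Å long (0.64), N2-C1 is 1.51 Å long (0.90).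

Where is the top of the profile? According to the computed path, the transition state comes at 29% of the stretch of the path in which the bonds change. The climb to it comes out as a barrier in electronic energy above the complex of the two partners at B3LYP-D3(BJ)/def2-SVP in the gas phase that comes to 30.8 kcal/mol. A single-point treatment on the same geometry gives a barrier in electronic energy above the complex of the two partners at ωB97M-V/def2-TZVP//B3LYP-D3(BJ)/def2-SVP in the gas phase that comes to 36.1 kcal/mol.

Beyond the top, the bond that calls for attention is the one between N2 and its original carbon C1, alongside the distance of H9 from O9. On the product side, 75% into the stretch of the path in which the bonds change, the electronic energy at B3LYP-D3(BJ)/def2-SVP in the gas phase stands at 6.2 kcal/mol below the complex of the two partners; C4-H9 is 1.10 Å long (bond order 0.92), C3-N2 is 1.49 Å long (0.95), H9-O9 is 2.03 Å long (0.03), N2-C1 is 1.94 Å long (0.41).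

The question of sequence remains, and it is settled pair by pair. For the two new bonds, along the path C3-N2 and C4-H9 change together. For the transfer of the hydrogen atom, along the path H9-O9 and C4-H9 change together. For the old bond at nitrogen, along the path C3-N2 changes before N2-C1.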